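Two bonds have to be made in `[CH:7]#[N+:3][CH2-:9].COC(OC)/[CH:2]=[CH:1]/C>>COC(OC)[C@@H:2]1[CH2:9][N:3]=[CH:7][C@H:1]1C`: C7-C1 and C9-C2. Of the bonds drawn in the reactants, none has to break outright, and C1-C2 drops to a single bond. On the left, C7 is the terminal carbon of the ylide and shares a triple bond with N3; N3 carries the formal positive charge, and C9, the methylene end, carries the formal negative charge. In the alkene, C1 bears the methyl group and C2 bears the carbon with the two methoxy groups; these two substituents stand trans across the double bond as drawn. The product as drawn holds a five-membered ring with one nitrogen in it. N3 stands doubly bonded to C7 there and singly bonded to C9, and C1 and C2 are both stereocentres.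

As drawn, from left to right, this step is a 1,3-dipolar cycloaddition of a nitrile ylide to an alkene.

For the bonds that change, bond orders are Wiberg bond orders in the IAO basis. Throughout, energies are given in electronic energy at B3LYP-D3(BJ)/def2-SVP in the gas phase and a barrier is counted from the complex of the two partners, unless something else is named. What remains open can be read only from the path: where the transition state lies, and how the two new bonds relate to each other.

With C7 and C1 on one side, and C9 and C2 on the other, as the atoms to watch, once 1% of the stretch of the path in which the bonds change lies behind, the electronic energy at B3LYP-D3(BJ)/def2-SVP in the gas phase has come to 5.9 kcal/mol above the complex of the two partners; C7-C1 measures 2.78 Å (bond order 0.06), C9-C2 measures 2.77 Å (0.05). Where does the transition state lie on this path? The transition state is reached at 33% of the stretch of the path in which the bonds change. How high does it stand? The calculation gives a barrier that comes to 10.4 kcal/mol above the complex of the two partners, in electronic energy at B3LYP-D3(BJ)/def2-SVP in the gas phase. Beside it stands a barrier that comes to 11.7 kcal/mol above the complex of the two partners, in electronic energy at ωB97M-V/def2-TZVP//B3LYP-D3(BJ)/def2-SVP in the gas phase.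

How do C7-C1 and C9-C2 stand against each other at the transition state? C7-C1 and C9-C2 are about equally far along at the transition state. And how far have the two forming bonds come there in bond order? At the transition state the two forming bonds stand, on average, at 24% of their change in bond order; under 40% counts as early and over 60% as late, so it is early; the per cent of the stretch measures something else, the place on the way.

Do C7-C1 and C9-C2 change one after the other, or do they change together? Along the path C9-C2 and C7-C1 change together. The path runs in one stage. At which place in the stretch does each reach the midpoint of its change? C7-C1 reaches half of its change at 52% of the stretch of the path in which the bonds change, and C9-C2 reaches half of its change at 51% of that stretch.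

Returning to C7 and C1, and to C9 and C2, once 52% of the stretch of the path in which the bonds change lies behind, the electronic energy at B3LYP-D3(BJ)/def2-SVP in the gas phase has come to 5.2 kcal/mol above the complex of the two partners; C7-C1 measures 2.21 Å (bond order 0.49), C9-C2 measures 2.25 Å (0.49). The path goes on beyond the point at 52% of that stretch: the energy there is still 70.3 kcal/mol above the minimum at the product end of the path. The step carries a -65.1 kcal/mol reaction energy between the minima at the two ends of the path, in electronic energy at B3LYP-D3(BJ)/def2-SVP in the gas phase. B3LYP-D3(BJ)/def2-SVP puts this step's reaction energy too high: on the same geometries ωB97M-V/def2-TZVP gives -72.7 kcal/mol.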